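Which way round does `N#CC#[N+][O-]` add to `C=CSC`, and how high is the barrier each way?

Let us begin with what the two ways share. Both start from the same two molecules, so read the labels on them. In `N#C[C:2]#[N+:6][O-:7]` the reacting chain is C2, N6, O7, with a cyano group on C2, a positive formal charge on N6 and a negative formal charge on O7. In `CS[CH:4]=[CH2:8]` the double bond is C4-C8, with the methylthio group on C4 and C8 as the methylene end. Whichever way the two meet, C2 and O7 each take up one new bond to a carbon of that double bond, and a five-membered ring closes around C2, N6, O7, C4 and C8. In both products C4-C8 drops to a single bond, and C2-N6, drawn as a triple bond in the starting molecule, is drawn as a double bond. The cyano group stays on C2, and the methylthio group stays on C4.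

The fork lies in which carbon goes where. On one path C2-C8 forms and O7-C4 forms, as in `N#C[C:2]#[N+:6][O-:7].CS[CH:4]=[CH2:8]>>CS[C@H:4]1[O:7][N:6]=[C:2](C#N)[CH2:8]1`. The carbon with the methylthio group ends up bound to oxygen, and the ring of `CS[C@@H:4]1[CH2:8][C:2](C#N)=[N:6][O:7]1` runs C4, O7, N6, C2, C8. Call this the substituted carbon at oxygen path. On the other path C2-C4 forms and O7-C8 forms, as in `N#C[C:2]#[N+:6][O-:7].CS[CH:4]=[CH2:8]>>CS[C@@H:4]1[C:2](C#N)=[N:6][O:7][CH2:8]1`. The carbon with the methylthio group ends up bound to C2, and the ring of `CS[C@H:4]1[CH2:8][O:7][N:6]=[C:2]1C#N` runs C4, C2, N6, O7, C8. Call this the substituted carbon at carbon path.

Throughout this answer, bond orders are Wiberg bond orders in the IAO basis, at B3LYP-D3(BJ)/def2-SVP. Three questions are open. How far has each new bond come at each transition state? How high is each barrier? And how do the two products compare in energy?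

At each transition state the reacting atoms form a ring of five atoms. Look at the route to `CS[C@@H:4]1[CH2:8][C:2](C#N)=[N:6][O:7]1` now. Its optimised structure has lengths of 2.21 Å for C2-C8 and 2.64 Å for O7-C4 at the transition state of the substituted carbon at oxygen path. How far have these two bonds come? C2-C8 has covered 28% of the way to its product bond order, and O7-C4 has covered 15% of the way to its product bond order.

Now take the route to `CS[C@H:4]1[CH2:8][O:7][N:6]=[C:2]1C#N`, where the two molecules meet the other way round. The optimised structure there has lengths of 2.23 Å for C2-C4 and 2.28 Å for O7-C8 at the transition state of the substituted carbon at carbon path. In terms of bond order, C2-C4 has covered 29% of the way to its product bond order, and O7-C8 has covered 26% of the way to its product bond order. Where do these two saddle points stand along their paths? The transition state is early in both paths.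

Now to the heights. Unless something else is named, an energy here is an electronic energy at ωB97M-V/def2-TZVP on geometries from B3LYP-D3(BJ)/def2-SVP in the gas phase, and a barrier is counted from the separated molecules. Setting the two routes side by side, going from the substituted carbon at carbon path to the substituted carbon at oxygen path lowers the barrier in electronic energy above the separated molecules at ωB97M-V/def2-TZVP//B3LYP-D3(BJ)/def2-SVP in the gas phase by 5.2 kcal/mol, from 14.5 kcal/mol to 9.3 kcal/mol. On the question of which way round, the substituted carbon at oxygen path is favoured over the substituted carbon at carbon path, of the paths computed.

What about the two products themselves? Both carry the same groups on a five-membered ring, with the atoms joined in a different sequence. For their energies, the reaction energy in electronic energy between the separate, relaxed molecules of the two sides at ωB97M-V/def2-TZVP//B3LYP-D3(BJ)/def2-SVP in the gas phase on the substituted carbon at carbon path, -52.1 kcal/mol, is higher than that on the substituted carbon at oxygen path, -53.9 kcal/mol.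

Finally, the energies can also be taken from the geometry calculation itself, and there the barrier in electronic energy above the separated molecules at B3LYP-D3(BJ)/def2-SVP in the gas phase on the substituted carbon at oxygen path, 5.0 kcal/mol, is lower than that on the substituted carbon at carbon path, 10.5 kcal/mol.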